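`C/[CH:8]=[CH:5]/Cl.O=[N+]([O-])c1cccc([C:3](=[O:6])[O:1][OH:9])c1>>C[C@@H:8]1[C@@H:5](Cl)[O:9]1.O=[N+]([O-])c1cccc([C:3]([OH:6])=[O:1])c1`

`C/[CH:8]=[CH:5]/Cl.Clc1ccc([C:3](=[O:6])[O:1][OH:9])cc1>>C[C@H:8]1[C@H:5](Cl)[O:9]1.Clc1ccc([C:3]([OH:6])=[O:1])cc1`

The two reactions drawn here belong to one class: read from left to right, each is an epoxidation of an alkene by a peracid (the Prilezhaev reaction).

The one change between the two structures lies on the aromatic ring attached to C3: the 3-nitrophenyl member has a nitro group on that ring, meta to the ring carbon that bears C3, and the 4-chlorophenyl member has a chlorine atom on it, para to that ring carbon. Neither group stands on an atom that gains or loses a bond, and neither stands next to one: both are further off, out on the ring.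

Everything else is common to the two reactions. The alkene is a chain of three carbons with a double bond between C8 and C5; C8 carries a methyl group and C5 carries a chlorine atom, and these two groups are trans. The peracid has C3 bonded to the carbonyl oxygen O6 and to O1, O1 bonded to O9, and O9 bonded to H9.

O9 passes to the alkene: C8-O9 forms, C5-O9 forms and O9-O1 breaks. H9 passes to O6: O9-H9 breaks and H9-O6 forms. C8-C5 drops to a single bond, C3-O6 drops to a single bond, and O1-C3 rises to a double bond.

The alkene ends as an epoxide, a three-membered ring of two carbons and one oxygen, with its methyl group and its chlorine atom still in place. The two epoxides are drawn as mirror images, but each reaction gives both enantiomers. The peracid ends as the carboxylic acid with the same aromatic ring.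

No lower barrier is named where the two lie within 1.0 kcal/mol; a barrier means, for both members, the height above the separated molecules; no structure is optimised anew in the solvent model: the geometries are the gas-phase ones; the numbers compared are electronic energies at B3LYP-D3(BJ)/def2-SVP.

In the gas phase the barrier is 11.4 kcal/mol for the 3-nitrophenyl member and 12.9 kcal/mol for the 4-chlorophenyl member; between the two lies a gap of 1.5 kcal/mol, the 3-nitrophenyl member being the lower.

The 3-nitrophenyl member's barrier stands at 10.6 kcal/mol and the 4-chlorophenyl member's at 11.9 kcal/mol in a conductor-like polarizable continuum model of toluene; the gap is 1.3 kcal/mol, and the lower barrier is the 3-nitrophenyl member's.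

The barriers move by -0.8 kcal/mol for the 3-nitrophenyl member and by -1.0 kcal/mol for the 4-chlorophenyl member between the gas phase and the conductor-like model of toluene: the gap (the 4-chlorophenyl member's barrier less the 3-nitrophenyl member's) goes from +1.5 kcal/mol to +1.3 kcal/mol and so moves by 0.2 kcal/mol.

Taking the counted pairs of the class together, 549 pairs of 402 reactions, by size, the median move is 0.8 kcal/mol for a barrier and 0.3 kcal/mol for a gap, and eight gaps of ten move by 0.7 kcal/mol or less; among the 388 pairs with a called gap in the gas phase the order is the same in the conductor-like model of toluene for 357, the other way round for none and too close to call for 31; this pair is among those counted.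

If a further pair of this class is in question, the gap in the gas phase carries over to the conductor-like model of toluene as it is, within 0.7 kcal/mol in eight cases of ten; a single barrier is another matter: its median move, 0.8 kcal/mol, is at least twice the gap's, 0.3 kcal/mol; the 0.7 kcal/mol comes from the spread of the gaps' moves and holds nothing of the error of the continuum model.

This pair's gap moves by 0.2 kcal/mol, within the 0.7 kcal/mol that eight of ten keep; the 3-nitrophenyl member has the lower barrier in the gas phase and in the conductor-like model of toluene alike: the order holds.

How often such an estimate holds was counted on some computed cases of the class; for further cases it may hold less often.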